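In `N#C[C@@H]1[C@@H](Cl)[C@H:6]2[CH:2]=[CH:1][C@@H:8]1[C:7](=O)[O:3]2>>O=[C:7]=[O:3].N#C[C@@H]1[C@@H](Cl)[CH:6]=[CH:2][CH:1]=[CH:8]1`, the reactant carries two substituents, a chlorine and a cyano group, each on an unlabelled ring carbon next to a reacting atom. The carbon bearing chlorine is bonded to C6, the carbon bearing the cyano group is bonded to C8, and these two substituted carbons are bonded to each other. C6 and C8 each bear one hydrogen. Three links join C6 and C8: the two substituted carbons; the pair C2 and C1, which share a double bond; and the pair formed by the carbonyl carbon C7 and the oxygen O3, with C7 on C8 and O3 on C6. In the reaction, C8-C7 breaks and C6-O3 breaks, and carbon dioxide leaves, in which O3-C7 rises to a double bond. In the ring left behind, C8-C1 rises to a double bond, C2-C6 rises to a double bond, and C1-C2 drops to a single bond. That ring is a cyclohexadiene, and C6 and C8 now each bear a hydrogen and a double bond to their ring neighbours C2 and C1. A card (a summary in numbers, counted over reactions of one class) of this reaction's class rests on 34 reactions that we have computed ourselves; each is, as drawn, a retro-Diels-Alder loss of carbon dioxide from the bicyclic adduct of a 2-pyrone and an alkene; they all start from the adduct of 2-pyrone and an (E)-1,2-disubstituted alkene. The setting: electronic energy, ωB97M-V/def2-TZVP//B3LYP-D3(BJ)/def2-SVP, the gas phase; a barrier is measured from the minimum at the reactant end of the path. Eight of ten barriers of the card lie between 38.1 kcal/mol and 40.4 kcal/mol; the median is 39.5 kcal/mol. Tried on its own members, each left out in turn, the median of the others misses the calculated barrier by 0.8 kcal/mol on the mean; 94% of these estimates lie within two kcal/mol. The estimate for this reaction is 39.4 kcal/mol: the median of the members beside it. Calculated, this reaction's barrier is 39.8 kcal/mol. This barrier lies inside the span in which eight of ten of the card's barriers lie. The estimate is 0.4 kcal/mol too low; this miss is smaller than the card's mean error, 0.8 kcal/mol. At the saddle point, the card has C8-C7 between 1.77 Å and 1.81 Å in eight of ten reactions and estimates 1.79 Å; calculated: 1.78 Å; the card has C6-O3 between 2.15 Å and 2.21 Å in eight of ten reactions and estimates 2.18 Å; calculated: 2.18 Å.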